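In the reaction `[C@@H]1(CC[C@@]2(C)[C@@H](CCC=C2C)[C@@]1(Cc1c(O)c(c[c:4]c1OC[CH:8]=[CH2:6])O)C)C>>C1Oc2[c:4](cc(c(O)c2C[C@]2(C)[C@H](CC[C@@]3(C(=CCC[C@H]32)C)C)C)O)[CH2:6][CH:8]1`, the aryl radical carbon C4 sits next to the ring carbon that carries the allyloxy group, whose alkene carbons are C8 and the terminal methylene carbon C6. The other neighbour of C4 is a ring carbon bearing hydrogen, and the two hydroxyl groups and the methylene link to the bicyclic hydrocarbon substituent stand on the remaining ring carbons. In kind, the step is a closure of a six-membered ring by an aryl radical on an allyl group. C6-C4 forms and C6-C8 drops to a single bond, leaving the radical on C8 in the product.

The forecaster reasoned that an aryl radical should be very reactive because its unpaired electron would occupy an in-plane orbital with considerable s character. The forecaster reasoned that a strong carbon-carbon sigma bond would replace a weak pi bond, so the step should be strongly exothermic and its transition state early. The forecaster expected the short tether through oxygen to add some cost, since it would have to bend the alkene over the radical orbital. An early transition state should keep the forming C6-C4 bond long, and the ring constraint should shorten it a little.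

In the reactant the alkene bond has a C6-C8 separation of 1.32 Å at the reactant end. The transition state has C6-C8 measuring 1.34 Å in the transition structure and a C6-C4 distance of 2.33 Å at the saddle. The guess of 2.32 Å for C6-C4 is 0.01 Å shorter than the calculated value. The product has C6-C4 measuring 1.51 Å in the path's last minimum and a C6-C8 distance of 1.48 Å at the path's product end.

What is the barrier? The scale is gas-phase electronic energy, from the path's first minimum. Coordinates and energies were computed with a neural network potential, OrbMol v2. The closure has a barrier of 6.0 kcal/mol. The blind forecast of 7.0 kcal/mol for the barrier lies 1.0 kcal/mol over the calculated value. The energy balance of the step comes out as a reaction energy of -40.9 kcal/mol from the first minimum to the last. One starting conformer stands behind the barrier. The potential approximates ωB97M-V with def2-TZVPD.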